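A: One bond has to form and one has to break in `CCC[B@H-:8](C)[N+:3](C)=[CH2:6]>>CCC[B:8](C)[N:3](C)[CH3:6]`: H8-C6 forms and B8-H8 breaks. H8 starts on boron B8 and ends on the methylene carbon C6. C6-N3 drops to a single bond. On the left B8 carries a formal negative charge and N3 a formal positive one; on the right both are neutral. The propyl and methyl groups on B8 and the methyl group on N3 stay where they are. As drawn, from left to right, this step is a hydride shift from boron to carbon in the Lewis adduct of a borane and an imine. The step starts from the Lewis adduct of the borane and the imine, and the B-N bond stays; the saddle point and the path are computed here for that adduct alone, in the gas phase.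

B: Which structures carry the numbers?

A: The saddle point and the minima on both sides were optimised at B3LYP-D3(BJ)/def2-SVP, in the gas phase. Each other level here is a single-point calculation on those structures.

B: Two questions are open, then. How far does the barrier differ from level to level? And how high is it at each of them?

A: Unless something else is named, barriers are counted from the reactant at its lowest located minimum and given in electronic energy, in the gas phase, at B3LYP-D3(BJ)/def2-SVP.

B: Give me the shifts before any barrier, one level at a time.

A: With B3LYP-D3(BJ)/def2-SVP as the reference, M06-2X/6-311+G(d,p)//B3LYP-D3(BJ)/def2-SVP moves the barrier, counted from the reactant at its lowest located minimum, by no more than 0.2 kcal/mol, in electronic energy in the gas phase: the two values count as about the same.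

B: And with the other basis set under that name?

A: From B3LYP-D3(BJ)/def2-SVP to M06-2X/def2-TZVP//B3LYP-D3(BJ)/def2-SVP the barrier, counted from the reactant at its lowest located minimum, moves by 0.0 kcal/mol: the two values count as about the same; both barriers are in electronic energy in the gas phase.

B: Now the remaining level.

A: With B3LYP-D3(BJ)/def2-SVP as the reference, ωB97M-V/def2-TZVP//B3LYP-D3(BJ)/def2-SVP moves the barrier, counted from the reactant at its lowest located minimum, by no more than 0.6 kcal/mol, in electronic energy in the gas phase: the two values count as about the same.

B: What are the barriers themselves, in the same order, starting from the level of the geometry?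

A: The passage of H8 from B8 to C6 carries a barrier of 29.3 kcal/mol above the reactant at its lowest located minimum, in electronic energy at B3LYP-D3(BJ)/def2-SVP in the gas phase. The first single point gives a barrier of 29.5 kcal/mol above the reactant at its lowest located minimum, in electronic energy at M06-2X/6-311+G(d,p)//B3LYP-D3(BJ)/def2-SVP in the gas phase. Next comes a barrier of 29.3 kcal/mol above the reactant at its lowest located minimum, in electronic energy at M06-2X/def2-TZVP//B3LYP-D3(BJ)/def2-SVP in the gas phase. The series closes with a barrier of 28.7 kcal/mol above the reactant at its lowest located minimum, in electronic energy at ωB97M-V/def2-TZVP//B3LYP-D3(BJ)/def2-SVP in the gas phase.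

B: What about the two ends of the path, `[CH2:6]=[N+:3](C)[B@@H-:8](C)CCC` and `CCC[B:8](C)[N:3](C)[CH3:6]`, where B8 has three neighbours on the right and the former H8 sits on C6?

A: For that pair the calculation finds a reaction energy of -34.2 kcal/mol between the reactant and the product, each at its lowest located minimum, in electronic energy at B3LYP-D3(BJ)/def2-SVP in the gas phase. The first single point gives a reaction energy of -34.3 kcal/mol between the reactant and the product, each at its lowest located minimum, in electronic energy at M06-2X/6-311+G(d,p)//B3LYP-D3(BJ)/def2-SVP in the gas phase. Next comes a reaction energy of -34.0 kcal/mol between the reactant and the product, each at its lowest located minimum, in electronic energy at M06-2X/def2-TZVP//B3LYP-D3(BJ)/def2-SVP in the gas phase. The series closes with a reaction energy of -33.9 kcal/mol between the reactant and the product, each at its lowest located minimum, in electronic energy at ωB97M-V/def2-TZVP//B3LYP-D3(BJ)/def2-SVP in the gas phase.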